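What has to happen to the bonds in `C/[C:8]([CH:6]=[C:1]=O)=[CH:3]\O>>C[C:8]12[C:1](=O)[CH:6]1[CH:3]2O`, and what margin do I keep on the barrier of a step like this?

The bonds to make are C8-C1 and C3-C6, and the double bonds to give up are C8-C3 and C6-C1. The bonds that change in this step: two carbon-carbon bonds form and two carbon-carbon double bonds become single bonds; the members of its class, steps that start from one molecule, drawn from a public data set and recomputed here, share this pattern. In the steps of one class the same bonds change and the same ones share an atom; the members have at most 9 non-hydrogen atoms.

Let us read the reactant along its chain. C3 carries a hydroxyl group and a hydrogen, and its double bond to C8 makes this end an enol. C8 carries a methyl group and is joined by a single bond to C6. C6 carries one hydrogen and is doubly bonded to C1, and C1 is doubly bonded to the oxygen as well, which makes this end a ketene. C1 and C8 are linked through C6, and C3 and C6 are linked through C8. The new bond C8-C1 closes a three-membered ring of C8, C6 and C1, and the new bond C3-C6 closes another of C3, C8 and C6, with the C8-C6 bond shared by the two rings. C1 is now a ketone carbon, C3 bears its hydroxyl group on a ring, and C8 and C6 are the two atoms common to both rings.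

Measured from the minimum at the reactant end of the path, the two barriers share one level, B3LYP-D3(BJ)/def2-SVP in the gas phase, which also gave geometries and harmonic frequencies; in this class one molecule passes through the saddle point. The energy that vibrations keep at absolute zero, the zero-point energy, differs between starting point and saddle point: that difference is added to the electronic barrier. The electronic barrier of this step, 51.2 kcal/mol, becomes 50.0 kcal/mol with zero-point energy: the correction amounts to -1.2 kcal/mol. 45 steps of the class are counted: their median correction is -1.7 kcal/mol, and four of five run from -2.5 kcal/mol to -0.2 kcal/mol; this step's correction lies inside that range. To estimate a further step of this class, take 1.7 kcal/mol off its electronic barrier and expect to be within 1.5 kcal/mol, as for at least four in five counted steps. On this step the rule predicts 49.5 kcal/mol, the calculation finds 50.0 kcal/mol, 0.5 kcal/mol away, inside the margin.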